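I start with what is drawn. One partner is `[O:3]=[C:5](O)O`. Its carbon C5 carries two hydroxyl groups and a double bond to O3. The other partner is `C/[CH:8]=[CH:1]\[OH:2]`. Its carbon C8 carries a methyl group and is doubly bonded to C1. C1 carries the hydroxyl oxygen O2, and O2 carries H2. The product is `CC(C=O)C(O)(O)O`.

Now the bonds. C5-C8 forms. O3-H2 forms. O2-H2 breaks. In the drawing C8-C1 drops to a single bond. C1-O2 rises to a double bond. C5-O3 drops to a single bond. I count the reacting atoms: C5, C8, C1, O2, H2, O3. They close a ring of six atoms at the transition state.

What would one expect from the structures alone? The forecaster reasoned that the two hydroxyl groups on C5 feed lone-pair density into the carbonyl group, so that this carbon should be a weak electrophile. It thought the methyl group on C8 would help the nucleophile only slightly. The forecaster judged that the enol conjugation would be given up for an isolated aldehyde and a carbon with three hydroxyl groups. The forecaster expected an energetically costly step, so the transition state should be late. The forecaster argued that making the carbon-carbon bond should be the hard event that builds up charge. It reasoned that H2 would shift only once negative charge had gathered on O3. The carbon-carbon bond should therefore change first, and the hydrogen should move in a second stage beyond the saddle point. From the weak electrophile and the lost conjugation the forecaster guessed its barrier.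

Now I walk the path. Two conventions are needed for that. For the energies, the level is B3LYP-D3(BJ)/def2-SVP in the gas phase and the energies are given in electronic energy, unless something else is named; a barrier is counted from the complex of the two partners. For the bonds, the charges are IAO charges and the bond orders are of Wiberg's kind, in the IAO basis.

I begin at the reactant end and look at where H2 sits and how distant the two carbons are. The calculation gives that at 1% of the stretch of the path in which the bonds change the electronic energy at B3LYP-D3(BJ)/def2-SVP in the gas phase is 10.1 kcal/mol above the complex of the two partners, with C5-C8 at 2.59 Å (bond order 0.04), O3-H2 at 1.66 Å (0.11), O2-H2 at 0.98 Å (0.75).

Next I want the top. Where is it? According to the calculation, the transition state lies at 47% of the stretch of the path in which the bonds change. On its position: the blind forecast that the transition state would be late does not hold: judged by how far the bond changes have come, the transition state is central. For the two bonds to H2 the calculation finds that O2-H2 and O3-H2 are about equally far along at the transition state.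

How high is the top? The calculation gives a 29.5 kcal/mol barrier in electronic energy above the complex of the two partners at B3LYP-D3(BJ)/def2-SVP in the gas phase. Beside it stands a 33.3 kcal/mol barrier in electronic energy above the complex of the two partners at ωB97M-V/def2-TZVP//B3LYP-D3(BJ)/def2-SVP in the gas phase. On the height: the blind forecast of 29.0 kcal/mol for the barrier in electronic energy above the complex of the two partners at B3LYP-D3(BJ)/def2-SVP in the gas phase came out 0.5 kcal/mol too low, which counts as a hit.

Now I go past the top. I look at H2 again, and at the distance between the two carbons. The calculation gives that at 73% of the stretch of the path in which the bonds change the electronic energy at B3LYP-D3(BJ)/def2-SVP in the gas phase is 21.0 kcal/mol above the complex of the two partners, with C5-C8 at 1.91 Å (bond order 0.67), O3-H2 at 0.99 Å (0.71), O2-H2 at 1.56 Å (0.15).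

What about the course of the bond changes? For the carbon-carbon bond the calculation has that C5-C8 is half changed at 54% of the stretch of the path in which the bonds change. For the bond being given up, O2-H2 is half changed at 45% of that stretch. On the sequence: the blind forecast that C5-C8 would change before O2-H2 along the path has the numbers leaning against it: they put O2-H2 ahead, though not by enough on every measure for a firm call. On the shape of the path: the forecast that the path would run in two stages does not hold: along the path the bonds change in one stage.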